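The starting material `CC[C@:9]1(C)[CH2:2][N:5]1[N:3]=O` is a three-membered ring of C9, C2 and N5. C9 carries a methyl group and an ethyl group, C2 is a plain methylene, and N5 carries the nitroso group, with N3 bonded to the ring nitrogen and the oxygen sitting on N3. The whole change as drawn is `CC[C@:9]1(C)[CH2:2][N:5]1[N:3]=O>>CC[C:9](C)=[CH2:2].O=[N+:3]=[N-:5]`. The step drawn here, read from left to right, is a cheletropic loss of nitrous oxide from an N-nitrosoaziridine.

Reading across the arrow, C9-N5 breaks and C2-N5 breaks, and the ring is gone. C9-C2 rises to a double bond, which leaves the alkene `C=C(C)CC`. N5-N3 gains double-bond character, and that nitrogen pair leaves with its oxygen as `[N-]=[N+]=O`.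

A chemist holding this ring has two plain questions. How high is the barrier to losing that fragment? And how much does the answer differ from one level of theory to another?

The structures come before the energies: the saddle point and the minima on both sides were optimised at B3LYP-D3(BJ)/def2-SVP, and each of the other levels used here is a single point on those geometries. Unless something else is named, an energy here is an electronic energy at B3LYP-D3(BJ)/def2-SVP in the gas phase, and a barrier is counted from the reactant at its lowest located minimum. For this ring the calculation gives a barrier in electronic energy above the reactant at its lowest located minimum at B3LYP-D3(BJ)/def2-SVP in the gas phase that comes to 22.0 kcal/mol. The same saddle point then shows a barrier in electronic energy above the reactant at its lowest located minimum at M06-2X/6-311+G(d,p)//B3LYP-D3(BJ)/def2-SVP in the gas phase that comes to 26.4 kcal/mol. Next to that stands a barrier in electronic energy above the reactant at its lowest located minimum at M06-2X/def2-TZVP//B3LYP-D3(BJ)/def2-SVP in the gas phase that comes to 26.5 kcal/mol. The third single point gives a barrier in electronic energy above the reactant at its lowest located minimum at PBE0-D3(BJ)/def2-TZVP//B3LYP-D3(BJ)/def2-SVP in the gas phase that comes to 23.3 kcal/mol.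

Now the two ends of the arrow, the ring on one side and the alkene with its partner on the other. The step comes out with a -22.0 kcal/mol reaction energy in electronic energy between the separate, relaxed molecules of the two sides at B3LYP-D3(BJ)/def2-SVP in the gas phase. The first single point gives a -16.1 kcal/mol reaction energy in electronic energy between the separate, relaxed molecules of the two sides at M06-2X/6-311+G(d,p)//B3LYP-D3(BJ)/def2-SVP in the gas phase. Beside it stands a -20.5 kcal/mol reaction energy in electronic energy between the separate, relaxed molecules of the two sides at M06-2X/def2-TZVP//B3LYP-D3(BJ)/def2-SVP in the gas phase. The third has a -20.3 kcal/mol reaction energy in electronic energy between the separate, relaxed molecules of the two sides at PBE0-D3(BJ)/def2-TZVP//B3LYP-D3(BJ)/def2-SVP in the gas phase.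

What separates each barrier from the one at the geometry's own level? Taking the levels in the same order, in electronic energy in the gas phase, the change from B3LYP-D3(BJ)/def2-SVP to M06-2X/6-311+G(d,p)//B3LYP-D3(BJ)/def2-SVP raises the barrier, counted from the reactant at its lowest located minimum, by 4.4 kcal/mol. For the next one, in electronic energy in the gas phase, the change from B3LYP-D3(BJ)/def2-SVP to M06-2X/def2-TZVP//B3LYP-D3(BJ)/def2-SVP raises the barrier, counted from the reactant at its lowest located minimum, by 4.5 kcal/mol. And for the third, in electronic energy in the gas phase, the change from B3LYP-D3(BJ)/def2-SVP to PBE0-D3(BJ)/def2-TZVP//B3LYP-D3(BJ)/def2-SVP raises the barrier, counted from the reactant at its lowest located minimum, by 1.3 kcal/mol.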